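In `C=[N:2][CH:5](N)/[C:4](N)=[N:1]\C>>C=[N:2][C:4]1(N)[N:1](C)[CH:5]1N`, an amino group sits on each of the two carbons C4 and C5, a methyl group on N1, and a methylene group on N2. The steps of its class are taken from two public data sets and computed anew: those in which the same pattern of bonds between the same elements forms, breaks and changes in order.

What is the reactant? The reactant `C=[N:2][CH:5](N)/[C:4](N)=[N:1]\C` is an open chain with no ring in it. From one end it runs from the methylene carbon over a double bond to N2, then over single bonds from N2 to C5 and from C5 to C4, then over a double bond from C4 to N1, and on to the methyl carbon. C5 carries a hydrogen beside its amino group; C4 carries its amino group and bears no hydrogen.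

Which bonds change? Two bonds form: C4-N2 and C5-N1. One bond breaks: C5-N2. C4-N1 drops to a single bond. N2 changes its carbon partner from C5 to C4, and N1 takes C5 as a partner while it stays on C4. The double bond from N2 to the methylene carbon stands on both sides of the arrow. At the saddle point, the reacting atoms N1, N2, C4 and C5 form a ring of four atoms.

What is new in the product? The product `C=[N:2][C:4]1(N)[CH:5](N)[N:1]1C` holds a three-membered ring made of C4, C5 and N1. C4 now bears N2 and its amino group besides its two ring bonds, C5 bears its hydrogen and amino group, N1 bears the methyl group, and N2 bears the methylene group.

Gas phase, electronic energies, barriers from the minimum at the reactant end of the path; the geometries come from B3LYP-D3(BJ)/def2-SVP. Between M06-2X/def2-TZVP and ωB97M-V/def2-TZVP this step's barrier moves by -0.8 kcal/mol: from 73.1 kcal/mol to 72.3 kcal/mol. Over 101 steps of the class, computed alike, that change has a median of -0.8 kcal/mol; its middle eight tenths run from -1.9 kcal/mol to +0.4 kcal/mol: this step lies inside that span. Add the class's median to a barrier at M06-2X/def2-TZVP: in eight of ten or more of these steps the sum lay within 1.2 kcal/mol of the barrier at ωB97M-V/def2-TZVP; on a next step of the class allow for as much. On this step itself 73.1 kcal/mol with the median added gives 72.3 kcal/mol, 0.0 kcal/mol from the 72.3 kcal/mol at ωB97M-V/def2-TZVP: within that allowance; taken as it is, the barrier at M06-2X/def2-TZVP misses that at ωB97M-V/def2-TZVP by 0.8 kcal/mol; this step is one of the 101 steps counted.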